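Let us put the step on the board: `C[S:5]Cc1cc(F)cc(F)c1.C[CH2:8][Cl:2]>>C[S@@+:5](Cc1cc(F)cc(F)c1)[CH2:8]C.[Cl-:2]`. On seeing these structures the forecaster reasoned that two neutral molecules would create charge along the way and end as a cation and an anion. The forecaster thought the surrounding medium should stabilize that separation of charge and hold the barrier down. The step drawn here, read from left to right, is a bimolecular alkylation of a sulfide by an alkyl halide to a sulfonium salt. Partner A is `C[S:5]Cc1cc(F)cc(F)c1`, which bears S5, and partner B is `C[CH2:8][Cl:2]`, which bears Cl2 and C8.

Let us read what is drawn before we go further. S5 carries a methyl group and a benzyl group. The six-membered ring of that benzyl group bears two fluorine atoms, meta to the methylene group and meta to each other, and it keeps all its bonds from left to right. C8 is a methylene carbon with a methyl group on one side and Cl2 on the other. One bond forms and one breaks: S5-C8 forms and C8-Cl2 breaks. On the right, S5 holds three carbon groups and a positive charge, and Cl2 stands alone as chloride.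

Now the forecaster's chain of thought, link by link. The forecaster argued that the two fluorine atoms would drain electron density from the ring. The forecaster inferred that the lone pairs of S5 would be a little less available by induction. The sulfide should then be a somewhat weaker nucleophile than a plain dialkyl sulfide. The methyl group beside C8 was expected to make the approach harder than it would be at a bare methyl carbon. Chloride was expected to be an adequate leaving group and no better. The forecaster concluded that all of this should push the barrier up from the encounter complex.

The geometry came next in that reasoning. The forecaster pictured a long forming bond to C8 because sulfur is a large, soft atom. The forecaster expected C8-Cl2 to be stretched well past its normal length too. An ionic product and a stabilizing medium should keep the transition state from leaning strongly toward either end. The forecaster judged that the transition state would be central, with both partial bonds extended to a similar degree.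

We now walk through the calculation in four passes: geometry, bonding, the partners, and energy.

Start with the bond that breaks, where the calculation has C8-Cl2 measuring 1.84 Å at the reactant end of the path. Then comes C8-Cl2 measuring 2.45 Å at the transition state. The forecast of 2.35 Å for C8-Cl2 came out 0.10 Å too short, which counts as a hit. For the bond that forms, the optimised structure has S5-C8 measuring 2.50 Å, and the forecast of 2.45 Å for S5-C8 came out 0.05 Å too short, which counts as a hit. Next comes S5-C8 measuring 1.83 Å at the product end of the path. The three atoms in play make an angle S5-C8-Cl2 of 160° at the transition state.

A word on vocabulary before we go on: by bond order is meant the Wiberg bond order in the IAO basis, by charge the IAO charge, at B3LYP-D3(BJ)/ma-def2-SVP (with p functions on hydrogen). The saddle point carries a bond order of 0.39 for S5-C8 at the transition state and a bond order of 0.39 for C8-Cl2. Measured against the two ends of the path, S5-C8 has covered 41% of the way to its product bond order, and C8-Cl2 has covered 60% of the way to its product bond order. On average the two forming and breaking bonds stand at 50% of their change in bond order. The blind forecast that the transition state would be central holds: this is a central transition state. Along the path the bonds change in one stage.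

Now we look at the two partners as wholes: partner A has given up 0.31 e of charge at the transition state, and partner B has taken up 0.31 e of charge at the transition state. What do their frontier orbitals look like? Partner A has the HOMO of partner A at -6.4 eV at B3LYP-D3(BJ)/ma-def2-SVP (with p functions on hydrogen) and the LUMO of partner A at -1.1 eV at B3LYP-D3(BJ)/ma-def2-SVP (with p functions on hydrogen). Partner B has the HOMO of partner B at -8.3 eV at B3LYP-D3(BJ)/ma-def2-SVP (with p functions on hydrogen) and the LUMO of partner B at 0.1 eV at B3LYP-D3(BJ)/ma-def2-SVP (with p functions on hydrogen). The gap from the HOMO of partner A to the LUMO of partner B at B3LYP-D3(BJ)/ma-def2-SVP (with p functions on hydrogen), 6.5 eV, is smaller than the gap from the HOMO of partner B to the LUMO of partner A at B3LYP-D3(BJ)/ma-def2-SVP (with p functions on hydrogen), 7.2 eV.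

That brings us to the energies. What follows is electronic energy at ωB97M-V/def2-TZVP on geometries from B3LYP-D3(BJ)/ma-def2-SVP (with p functions on hydrogen) in a conductor-like polarizable continuum model of acetonitrile wherever nothing else is named, with each barrier counted from the complex of the two partners; the geometries were optimised in that medium too. The step as a whole comes with a reaction energy in electronic energy between the minima at the two ends of the path at ωB97M-V/def2-TZVP//B3LYP-D3(BJ)/ma-def2-SVP (with p functions on hydrogen) in a conductor-like polarizable continuum model of acetonitrile that comes to -1.6 kcal/mol. What does it cost to bring each partner into its saddle-point shape? The electronic distortion energy of partner A at B3LYP-D3(BJ)/ma-def2-SVP (with p functions on hydrogen) in a conductor-like polarizable continuum model of acetonitrile, 0.4 kcal/mol, is smaller than that of partner B, 25.6 kcal/mol. Set against these costs, the calculation has an electronic interaction energy of -12.4 kcal/mol between the two distorted partners at the transition state at B3LYP-D3(BJ)/ma-def2-SVP (with p functions on hydrogen) in a conductor-like polarizable continuum model of acetonitrile. The first barrier we note is a barrier in electronic energy above the complex of the two partners at B3LYP-D3(BJ)/ma-def2-SVP (with p functions on hydrogen) in a conductor-like polarizable continuum model of acetonitrile that comes to 19.2 kcal/mol. The 0.4 kcal/mol of electronic energy to distort partner A, the 25.6 kcal/mol of electronic energy to distort partner B and the electronic interaction energy of -12.4 kcal/mol between them add up to the barrier of 13.6 kcal/mol in electronic energy above the separated molecules at B3LYP-D3(BJ)/ma-def2-SVP (with p functions on hydrogen) in a conductor-like polarizable continuum model of acetonitrile. The depth of the complex is no sharp number here: in a double-zeta basis close partners borrow each other's basis functions, and that lowers both the complex and the transition state by a few kcal/mol against the separated molecules.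

We take the height of the climb last. The calculation arrives at a barrier in electronic energy above the complex of the two partners at ωB97M-V/def2-TZVP//B3LYP-D3(BJ)/ma-def2-SVP (with p functions on hydrogen) in a conductor-like polarizable continuum model of acetonitrile that comes to 27.6 kcal/mol. The blind forecast of 29.0 kcal/mol for the barrier in electronic energy above the complex of the two partners at ωB97M-V/def2-TZVP//B3LYP-D3(BJ)/ma-def2-SVP (with p functions on hydrogen) in a conductor-like polarizable continuum model of acetonitrile came out 1.4 kcal/mol too high, which counts as a hit.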